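`C[C:1](=[CH2:4])[C:6](C)=[O:7].C1[CH:5]=[CH:9]1`

Methyl groups sit on C1 and C6 of the enone in `C[C:1](=[CH2:4])[C:6](C)=[O:7].C1[CH:5]=[CH:9]1>>C[C:1]1=[C:6](C)[O:7][C@@H:9]2C[C@@H:5]2[CH2:4]1`, and the reacting carbons C5 and C9 of the small ring carry one hydrogen each. As drawn, from left to right, this step is a hetero-Diels-Alder reaction of a heterodiene with an alkene.

The heterodiene `[CH2:4]=[C:1](C)[C:6](C)=[O:7]` is a methyl ketone with the chain C4, C1, C6, O7, which has a bare methylene end at C4 and the carbonyl oxygen O7 at the other end. The alkene `[CH:9]1=[CH:5]C1` is cyclopropene, a three-membered ring with its double bond between C5 and C9. On the product side stands one molecule, `C[C:1]1=[C:6](C)[O:7][C@@H:9]2C[C@@H:5]2[CH2:4]1`: a six-membered ring of C1, C6, O7, C9, C5 and C4, sharing C5 and C9 with a three-membered ring. Two bonds form: C4-C5 joins the methylene end to the small ring, and O7-C9 ties the oxygen to that ring's other alkene carbon. C4-C1, C6-O7 and C5-C9 each drop to a single bond, and C1-C6 rises to a double bond. O7 is now the oxygen of a cyclic enol ether, and C5 and C9 are drawn as stereocentres.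

Geometries, harmonic frequencies and energies are all computed at B3LYP-D3(BJ)/def2-SVP in the gas phase; throughout this class two molecules become one; each reaction energy is the difference between the separate, relaxed molecules of the two sides: what the product side has, less what the reactant side has; each species counts as an ideal gas at 1 atm, 298.15 K. This step's reaction energy is -53.2 kcal/mol in electronic energy and -34.6 kcal/mol in free energy: a correction of +18.6 kcal/mol. The entropy term alone comes to +14.4 kcal/mol: the product is one molecule where two moved and turned freely, and that motion is now vibration; the remaining +4.2 kcal/mol of the correction comes from zero-point energy and thermal enthalpy. For the 22,021 computed steps of whatever class in which two molecules become one, the largest with 28 non-hydrogen atoms, the median of the corrections is +18.1 kcal/mol and four in five fall between +16.1 kcal/mol and +19.7 kcal/mol; so a step of no known class is estimated by its electronic reaction energy plus 18.1 kcal/mol, with 2.0 kcal/mol as the margin. That count is mostly of cycloadditions, though, and a whole class of any kind can lie outside its margin, often at about 15 kcal/mol. Within the class, over 174 counted steps, the correction has its median at +19.1 kcal/mol; +18.3 kcal/mol to +19.8 kcal/mol holds four of five; this step's own correction lies inside that range. The reaction energy in free energy of a further step of this class is estimated by its electronic reaction energy plus 19.1 kcal/mol, the margin being 0.8 kcal/mol, that range's farthest reach from its median; a margin here is on the correction alone, not on the reaction energy's own accuracy. For this step the coarser estimate is -35.1 kcal/mol, the computed value -34.6 kcal/mol: 0.5 kcal/mol away, inside the coarser rule's margin of 2.0 kcal/mol. Worked with the class's median, -53.2 kcal/mol plus 19.1 kcal/mol comes to -34.1 kcal/mol, 0.5 kcal/mol from the computed -34.6 kcal/mol, inside the class's margin of 0.8 kcal/mol; of the two rules neither lands nearer.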